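Question: what happens, bond by bond, in `C/[N:7]=[C:1](\C)[CH-:4][N+:6]#[C:5]C(F)F>>C[n:7]1[c:1](C)[cH:4][n:6][c:5]1C(F)F`, and how high is the barrier of this step?

C5-N7 is the one bond that forms, and no bond breaks outright. The remaining changes are changes of bond type along the chain. Written with alternating bonds in the ring, C4-C1 rises to a double bond and C1-N7 drops to a single bond. C5-N6 is drawn triple on the left and stands as a ring bond on the right.

The step drawn here, read from left to right, is a ring closure of a C-imidoyl nitrile ylide to an imidazole.

The chain runs from N7 through C1, C4 and N6 to C5, so the atoms that join are its two ends. N7 carries a methyl group, C1 a second methyl group and C5 the difluoromethyl group, while C4 bears one hydrogen. As drawn, C4 holds the formal negative charge and N6 the formal positive charge, and N7 and C5 are both formally neutral. The imidazole on the right has a five-membered ring and no formal charges.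

This leaves several questions. How far apart are the two chain ends at the transition state? How far has the new bond come by then, and which bonds along the chain have moved from their drawn orders? Is N7 handing electrons to C5 at that point? Where on the path does the saddle point lie? How high is it, and where does the step end?

The optimised transition state has a C5-N7 distance of 2.61 Å at the transition state. The finished ring has a C5-N7 distance of 1.38 Å at the product end of the path.

For the bonding, by bond order is meant the Wiberg bond order in the IAO basis, by charge the IAO charge, at B3LYP-D3(BJ)/def2-SVP. At the saddle point the calculation has C5-N7 with a bond order of 0.17 at the transition state. C5-N7 stands at 8% of its change in bond order. Along the chain stand C4-C1 with a bond order of 1.11, C1-N7 with a bond order of 1.75 and C5-N6 with a bond order of 2.01.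

Now the two atoms that join. The computed charges at the nitrogen end are a charge of -0.31 e on N7 at the reactant end of the path and a charge of -0.31 e on N7 at the transition state. Beside these stand a charge of -0.04 e on C5 at the reactant end of the path and a charge of 0.01 e on C5 at the transition state.

As for the position on the path, the saddle point is early.

The height of the step and its end remain to be answered. Here barriers are counted from the reactant at its lowest located minimum; unless something else is named they are given in free energy (harmonic, 1 atm), in the gas phase, at ωB97M-V/def2-TZVP//B3LYP-D3(BJ)/def2-SVP. The climb comes out as a 3.5 kcal/mol barrier in free energy (harmonic, 1 atm) above the reactant at its lowest located minimum at ωB97M-V/def2-TZVP//B3LYP-D3(BJ)/def2-SVP in the gas phase. From the open chain to the imidazole, the calculation arrives at a reaction energy in free energy (harmonic, 1 atm) between the separate, relaxed molecules of the two sides at ωB97M-V/def2-TZVP//B3LYP-D3(BJ)/def2-SVP in the gas phase that comes to -65.2 kcal/mol.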